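The bonds that change can be read straight off the drawing: `CC/[CH:8]=[CH:5]/[CH2:9][O:2][C:7](OC)=[CH2:6]>>CC[C@@H:8]([CH2:6][C:7](OC)=[O:2])[CH:5]=[CH2:9]`. On the left stands a ketene acetal whose second oxygen carries an allylic chain with an ethyl end; on the right stands a methyl ester with a vinyl group on its new stereocentre. C6-C8 forms and O2-C9 breaks, and the reacting atoms make a ring of six at the transition state, in a boat shape.

Reactant end of the path, transition state, product end: in that order, the labelled atoms' IAO charges, at B3LYP-D3(BJ)/def2-SVP, in e: C6 -0.47, -0.39, -0.28; C7 0.39, 0.43, 0.52; O2 -0.35, -0.45, -0.46; C9 -0.04, -0.11, -0.29; C5 -0.16, -0.20, -0.13; C8 -0.12, -0.05, -0.09.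

O2 is the oxygen that links the allylic methylene group to the acetal carbon, and on the product side it is the carbonyl oxygen of the ester. In the calculation, among the labelled atoms O2 has become more negative by 0.10 e on the way to the transition state, more than any other.

By the transition state about half of the shift in charge on the labelled atoms has taken place.

Again reactant end, transition state, product end of the path: the Wiberg orders (IAO basis, at B3LYP-D3(BJ)/def2-SVP) of the bonds that change: C6-C8 0.00, 0.23, 0.97; O2-C9 0.93, 0.45, 0.00; C7-O2 1.05, 1.32, 1.78; C9-C5 1.02, 1.35, 1.97; C6-C7 1.74, 1.50, 0.97; C5-C8 1.92, 1.56, 1.01.

O2-C9 is the single bond from the bridging oxygen to the allylic methylene carbon. C6-C8 joins the terminal methylene carbon of the ketene acetal to the alkene carbon that bears the ethyl group. By the computed bond orders, of the bonds that form or break, O2-C9, which breaks, has come furthest at the transition state, 51% of its change in bond order, and C6-C8, which forms, least, 23%.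

The synchronicity at the transition state is 0.62: it is counted only over the bonds that form or break (C6-C8 and O2-C9), not over those that only change their order, and 1 would mean that all of them have gone through the same share of their change in bond order.

O2 keeps two partners among the reacting atoms on the left, C9 and C7, and only C7 on the right.

The Wiberg orders of an atom's own changing bonds, summed at the reactant end of the path, then at the transition state, then at the product end: O2 (O2-C9 and C7-O2): 1.98, 1.77, 1.78, with a value at the transition state that is neither its lowest nor its highest by as much as 0.10.

For the passage of the allyl chain from O2 to C6, the calculation finds a barrier of 27.2 kcal/mol in electronic energy above the reactant at its lowest located minimum at ωB97M-V/def2-TZVP//B3LYP-D3(BJ)/def2-SVP in the gas phase.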